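What can be read off the structures before any energy is asked for? The azide `COC[N:4]=[N+:6]=[N-:5]` carries a methoxymethyl group on N4, the substituted nitrogen; N6 stands in the middle, and N5, the terminal nitrogen, bears no group at all. The alkene `C[C:8](C)=[CH:7]CC#N` has two methyl groups on C8 and a single hydrogen on C7, and a methylene links C7 to the cyano group. Nothing else sits on the reacting atoms.

The drawn structures leave two ways of joining the molecules. On the methyl-bearing carbon at substituted nitrogen path, `COC[N:4]=[N+:6]=[N-:5].C[C:8](C)=[CH:7]CC#N>>COC[N:4]1[N:6]=[N:5][C@H:7](CC#N)[C:8]1(C)C`, N4-C8 and N5-C7 form. On the methyl-bearing carbon at terminal nitrogen path, `COC[N:4]=[N+:6]=[N-:5].C[C:8](C)=[CH:7]CC#N>>COC[N:4]1[N:6]=[N:5][C:8](C)(C)[C@H:7]1CC#N`, N4-C7 and N5-C8 form. Either way two new bonds close a five-membered ring of N4, N6, N5, C7 and C8, while C7-C8 and N4-N6 each drop to a single bond. Which of the two orientations has the lower barrier, and by how much?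

What should one expect from these structures alone? The forecaster reasoned that the cyano group would pull only weakly on the double bond and would leave its polarisation in place. It reasoned that the two methyl groups would make C7 the electron-rich end and C8 the carbon best able to carry positive character. The forecaster thought that N4 would be the nucleophilic end of the azide and N5 its electrophilic end. It argued that C7 should then bond to N5 and C8 to N4. The forecaster expected that the methyl-bearing carbon at substituted nitrogen path would have the lower barrier. The forecaster argued that the other path would put C8 on a more open nitrogen, but it reasoned that the nucleophilic nitrogen would then meet the nucleophilic carbon. The forecaster judged that the first effect would offset the second only in part, and it guessed a size for the gap between the barriers.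

For the energies, unless something else is named, an energy here is an electronic energy at ωB97M-V/def2-TZVP on geometries from B3LYP-D3(BJ)/def2-SVP in the gas phase and a barrier is counted from the separated molecules. The blind forecast that the methyl-bearing carbon at substituted nitrogen path would have the lower barrier holds: the barrier in electronic energy above the separated molecules at ωB97M-V/def2-TZVP//B3LYP-D3(BJ)/def2-SVP in the gas phase on the methyl-bearing carbon at terminal nitrogen path, 20.8 kcal/mol, is higher than that on the methyl-bearing carbon at substituted nitrogen path, 19.2 kcal/mol. On the size of the gap, the blind forecast of 1.8 kcal/mol for the gap by which the methyl-bearing carbon at substituted nitrogen path would lie below the other, both barriers taken in electronic energy above the separated molecules at ωB97M-V/def2-TZVP//B3LYP-D3(BJ)/def2-SVP in the gas phase, came out 0.2 kcal/mol too large, which counts as a hit.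

Two barrier heights say nothing yet about the saddle points themselves. How far apart are the reacting atoms there, and how much of each bond change is done? At each transition state the reacting atoms form a ring of five atoms. By bond order is meant the Wiberg bond order in the IAO basis, at B3LYP-D3(BJ)/def2-SVP. Take the methyl-bearing carbon at substituted nitrogen path to begin with. N4-C8 at the transition state of the methyl-bearing carbon at substituted nitrogen path, 2.22 Å, is longer than N5-C7, 2.16 Å. There N4-C8 has made 29% of its change in bond order at the transition state of the methyl-bearing carbon at substituted nitrogen path, and N5-C7 has made 35% of its change in bond order.

Does the other path look any different? N4-C7 at the transition state of the methyl-bearing carbon at terminal nitrogen path, 2.18 Å, and N5-C8, 2.15 Å, are about the same. N4-C7 has made 31% of its change in bond order at the transition state of the methyl-bearing carbon at terminal nitrogen path, and N5-C8 has made 35% of its change in bond order. Where, then, do the two saddle points stand along their paths? The transition state is early in both paths.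

With the geometries in hand, the question of the energies can return. Side by side, the barrier in electronic energy above the separated molecules at ωB97M-V/def2-TZVP//B3LYP-D3(BJ)/def2-SVP in the gas phase of the methyl-bearing carbon at substituted nitrogen path lies 1.6 kcal/mol below that of the methyl-bearing carbon at terminal nitrogen path. The methyl-bearing carbon at substituted nitrogen path is favoured over the methyl-bearing carbon at terminal nitrogen path, of the paths computed.

And the products at the end of each path? The reaction energy in electronic energy between the separate, relaxed molecules of the two sides at ωB97M-V/def2-TZVP//B3LYP-D3(BJ)/def2-SVP in the gas phase on the methyl-bearing carbon at terminal nitrogen path, -34.2 kcal/mol, and that on the methyl-bearing carbon at substituted nitrogen path, -33.8 kcal/mol, are about the same.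

One last check concerns the method that supplied the geometries. The barrier in electronic energy above the separated molecules at B3LYP-D3(BJ)/def2-SVP in the gas phase on the methyl-bearing carbon at terminal nitrogen path, 13.1 kcal/mol, is higher than that on the methyl-bearing carbon at substituted nitrogen path, 12.0 kcal/mol.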